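The question: in the step `C1C[C@H]2[C@@]3(C=O)C[C@@H]4C=C([C:7]3[C@@]4(C[C@@H]2[C@@H]1C)C1[C@H]2CCCC[C@H]2ON=1)C(C)C.[CH2:8]=[CH:1]C(OC)=O>>[C@@:7]12(C(=C[C@H]3C[C@]2(C=O)[C@@H]2CC[C@@H](C)[C@H]2C[C@]31C1=NO[C@H]2[C@@H]1CCCC2)C(C)C)[CH2:8][CH:1]C(OC)=O`, which bonds change, how long are they at the saddle point, and how high is the barrier?

In the substrate, C7 is a radical carbon bonded to three carbons: an alkene carbon bearing the isopropyl group, a ring carbon bearing the formyl group, and a ring carbon bearing the ring that holds the carbon-nitrogen double bond. C7 carries no hydrogen. In the methyl acrylate, C8 is the methylene end of the alkene and C1 bears the ester group.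

The step is an attack of a carbon radical on an alkene bearing an acceptor group.

The new bond is C7-C8, and C8-C1 falls to a single bond. In the product, C1 is the radical carbon and bears the ester group.

How long is C7-C8 at the saddle, and how long is C8-C1 there? The optimised structure has a C7-C8 length of 2.42 Å at the saddle and C8-C1 measuring 1.34 Å at the saddle. For comparison, the alkene of the methyl acrylate has C8-C1 of length 1.32 Å in the path's first minimum. The other side of the step shows C7-C8 of length 1.54 Å at the path's end, with C8-C1 of length 1.48 Å at the product end.

Now the energies. In what comes next, gas-phase electronic energy is meant, counted from the partners' complex. OrbMol v2 (a neural network potential) produced both energies and geometries.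

How high is the barrier? The computation returns a barrier of 5.3 kcal/mol. Where does the step finish? The answer is a reaction energy of -31.3 kcal/mol, between the minima at either end. The start is one located arrangement of the partners, in one conformer, which need not be the lowest. The potential approximates ωB97M-V with def2-TZVPD.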